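Let us begin with the ring in which the bonds change, and put the step on the board: `CC/[CH:1]=[S+:5]/[O-:9].COC(=O)C[C:3]#[CH:8]>>CC[C@H:1]1[S:5][O:9][CH:8]=[C:3]1CC(=O)OC`. At the saddle point the reacting atoms form a ring of five atoms: C1, C3, C8, O9 and S5. Now we read the two sides. C1 carries the ethyl group and is drawn doubly bonded to S5, which holds O9. C3 and C8 are the two alkyne carbons: C3 bears a methylene joined to the ester group, and C8 bears a hydrogen. Two bonds form, C1-C3 and O9-C8. C1-S5 drops to a single bond, and the C3-C8 triple bond is drawn double on the product side. As drawn, from left to right, this step is a 1,3-dipolar cycloaddition of a sulfine (a thiocarbonyl oxide) to an alkyne. This sulfine has two forms, and this step starts from the one with the larger group on carbon across from the oxygen; its barrier and reaction energy count from that form alone.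

The calculation optimises the saddle point and the minima on both sides at B3LYP-D3(BJ)/def2-SVP, and every other level on our board is a single point on those geometries. How high is the barrier at each level? And how far does each level stand from the geometry's own? For the board, unless the sentence names something else, read every energy as electronic energy at B3LYP-D3(BJ)/def2-SVP in the gas phase and every barrier as measured from the separated molecules.

The geometry's own level carries an 11.0 kcal/mol barrier above the separated molecules, in electronic energy at B3LYP-D3(BJ)/def2-SVP in the gas phase. Now the single points, one name after another and one basis set after another. We write down a 20.3 kcal/mol barrier above the separated molecules, in electronic energy at B3LYP/6-31G(d)//B3LYP-D3(BJ)/def2-SVP in the gas phase. Beside it goes a 20.4 kcal/mol barrier above the separated molecules, in electronic energy at B3LYP/def2-SVP//B3LYP-D3(BJ)/def2-SVP in the gas phase. Then we turn to the second name on the board, with a 14.5 kcal/mol barrier above the separated molecules, in electronic energy at M06-2X/6-31G(d)//B3LYP-D3(BJ)/def2-SVP in the gas phase. Next comes a 16.5 kcal/mol barrier above the separated molecules, in electronic energy at M06-2X/6-311+G(d,p)//B3LYP-D3(BJ)/def2-SVP in the gas phase. The row ends with a 22.3 kcal/mol barrier above the separated molecules, in electronic energy at M06-2X/def2-TZVP//B3LYP-D3(BJ)/def2-SVP in the gas phase.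

What about the energy between the two sides of the step? We take the levels in the same order and open with a -67.7 kcal/mol reaction energy between the separate, relaxed molecules of the two sides, in electronic energy at B3LYP-D3(BJ)/def2-SVP in the gas phase. Then stands a -56.2 kcal/mol reaction energy between the separate, relaxed molecules of the two sides, in electronic energy at B3LYP/6-31G(d)//B3LYP-D3(BJ)/def2-SVP in the gas phase. Beside it we write a -57.7 kcal/mol reaction energy between the separate, relaxed molecules of the two sides, in electronic energy at B3LYP/def2-SVP//B3LYP-D3(BJ)/def2-SVP in the gas phase. The second name brings a -70.7 kcal/mol reaction energy between the separate, relaxed molecules of the two sides, in electronic energy at M06-2X/6-31G(d)//B3LYP-D3(BJ)/def2-SVP in the gas phase. Next comes a -64.0 kcal/mol reaction energy between the separate, relaxed molecules of the two sides, in electronic energy at M06-2X/6-311+G(d,p)//B3LYP-D3(BJ)/def2-SVP in the gas phase. This row ends with a -53.3 kcal/mol reaction energy between the separate, relaxed molecules of the two sides, in electronic energy at M06-2X/def2-TZVP//B3LYP-D3(BJ)/def2-SVP in the gas phase.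

Now we go back to the barriers and set each level against the geometry's own, in the same order. For the opening entry, with B3LYP-D3(BJ)/def2-SVP as the reference, B3LYP/6-31G(d)//B3LYP-D3(BJ)/def2-SVP gives a barrier, counted from the separated molecules, that is 9.3 kcal/mol higher, in electronic energy in the gas phase. The dispersion term has a line of its own on the board: at B3LYP-D3(BJ)/def2-SVP, in electronic energy, the D3(BJ) dispersion term lowers the barrier, counted from the separated molecules, by 9.4 kcal/mol. We move on to the second name, where with B3LYP-D3(BJ)/def2-SVP as the reference, M06-2X/6-31G(d)//B3LYP-D3(BJ)/def2-SVP gives a barrier, counted from the separated molecules, that is 3.5 kcal/mol higher, in electronic energy in the gas phase. On the next line of the board, with B3LYP-D3(BJ)/def2-SVP as the reference, M06-2X/6-311+G(d,p)//B3LYP-D3(BJ)/def2-SVP gives a barrier, counted from the separated molecules, that is 5.5 kcal/mol higher, in electronic energy in the gas phase. And on the closing line, with B3LYP-D3(BJ)/def2-SVP as the reference, M06-2X/def2-TZVP//B3LYP-D3(BJ)/def2-SVP gives a barrier, counted from the separated molecules, that is 11.3 kcal/mol higher, in electronic energy in the gas phase.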